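I begin with the rings. In compound P, `C[O:6][c:5]1ccc[cH:3][c:2]1-[c:10]1[c:7]([C:9](=[O:8])O)n(Cc2c(cccc2)F)c2ccc([cH:11][c:1]21)Cl`, a benzene ring is joined by the single bond C2-C10 to the five-membered ring of an indole. The indole nitrogen carries a fluorobenzyl group, and the six-membered half of the indole carries a chlorine. In compound Q, `CC1(C)CCCc2[c:12]([c:18]([cH:13]cc12)-[c:14]1[c:16](c(C)c[o:15]1)C(=O)O)O[CH3:17]`, a benzene ring is joined by the single bond C18-C14 to a furan ring. That benzene ring is fused to a saturated six-membered ring, and one carbon there holds two methyl groups. The furan ring carries a methyl group as well. I see the same motion in both drawings.

In each the step is a turn about the bond between two aromatic rings, by way of the flat form.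

I want numbers for that turn, and I take them from one place.

A neural network potential named OrbMol v2 yielded both energies and geometries.

I list the neighbours of each axis first. Of the four atoms beside the axis of compound P, C3 bears a hydrogen, C5 bears a methoxy group, C1 belongs to a fused ring and C7 bears an acyl carbon. Next to the axis of compound Q, C16 bears an acyl carbon, O15 is bare, C12 bears a methoxy group and C13 bears a hydrogen. I lay the two lists side by side. The six-membered ring offers the same pair of neighbours in both. The five-membered ring shares one kind of neighbour in both. The fourth neighbour is where they part, carbon against oxygen.

I take compound P first. I find my labels. O6 is the ether oxygen on C5. H11 sits on the ring carbon bonded to C1. C9 is the acid carbon, with O8 doubly bonded to it. Which atoms meet at the top? At the saddle point C5 of compound P faces C1 and C3 faces C7. The twist about C2-C10 of compound P moves from about 65° through 1° at the saddle point to about 65°. At the saddle point, where C5 of compound P meets C1, O6···H11 is down to 1.98 Å. At the transition state, where C3 of compound P meets C7, H3···C9 is down to 2.10 Å. At the transition state C2-C10 of compound P comes to 1.50 Å; it is 1.48 Å at the start and 1.47 Å at the end. The group joined through C7-C9 of compound P turns as well. I turn to the energy.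

Gas-phase electronic energy is meant, measured from the first minimum.

I count a climb of 16.0 kcal/mol to the saddle point for compound P.

Each barrier comes from one starting conformer only.

Counted from the start, the final form of compound P is 1.6 kcal/mol higher. That leaves 14.4 kcal/mol for the reverse step of compound P.

Now compound Q. H17 sits on the methyl carbon of the ether group on C12. I trace the same walk along this bond. In the flat form of compound Q C12 lines up with O15, and C13 with C16. The twist of one ring against the other of compound Q goes from about 55° at the start to 4° at the saddle and to about 55° at the end. Where C12 of compound Q passes O15, H17···O15 closes to 2.51 Å at the saddle. Here I note a climb of 5.2 kcal/mol to the saddle point for compound Q. The end of compound Q lies at 0.3 kcal/mol against the start, which counts as level. I note what stands behind the source.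

The potential was trained to match ωB97M-V in def2-TZVPD.

I set the two barriers together.

Compound P has the higher barrier, 10.8 kcal/mol above that of compound Q.

I keep both whole drawings in view, with the chlorine, the fluorobenzyl group and the fused saturated ring.

The molecules differ in more than the groups next to the axis.

I finish with the scope of each path.

Each molecule has a single located saddle point here, and others may exist.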